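In the reaction as drawn, `C[C:1]1(C)[CH:6]=[CH:8][C:2](Oc2ccccc2)=[CH:9][S:3]1>>C[C:1](C)=[CH:6]/[CH:8]=[C:2](/Oc1ccccc1)[CH:9]=[S:3]`, two methyl groups sit on C1, a phenoxy group sits on C2, and C6, C8 and C9 each carry one hydrogen. As drawn, from left to right, this step is a six-electron ring opening of a 2H-thiopyran, in which the bond from sulfur to the saturated ring carbon breaks, to an open-chain thiocarbonyl compound with a cis middle double bond. The reactant is a six-membered ring of five carbons and one sulfur, and C1 is its saturated carbon. C2 lies three bonds from C1 along either path round the ring, and the oxygen of the phenoxy group is bonded directly to it. The ring holds two double bonds, one between C6 and C8 and one between C2 and C9, and the single bond C8-C2 joins them. Sulfur is held in the ring by two single bonds, S3-C1 and S3-C9. The product has no ring outside its phenoxy group: it is an open chain whose backbone of six atoms runs from C1 through C6, C8, C2 and C9 to S3, with the methyl groups at one end and sulfur at the other. S3-C1 breaks, and this is the one bond lost outright. No new bond joins atoms that stand apart in the reactant. S3-C9 rises to a double bond, which is the thiocarbonyl group at the end of the chain. C1-C6 rises to a double bond at the other end of the chain. C8-C2 rises to a double bond, the middle one of the three that the product carries. C6-C8 drops to a single bond, and C2-C9 drops to a single bond. Throughout this class one molecule becomes another; both reaction energies are taken between the reactant and the product, each at its lowest located minimum, the reactant side's energy being taken off the product side's; everything here is at B3LYP-D3(BJ)/def2-SVP in the gas phase, the geometries and harmonic frequencies too. The electronic reaction energy of this step, 11.8 kcal/mol, becomes 10.7 kcal/mol with zero-point energy: the correction amounts to -1.1 kcal/mol. The correction is a change in zero-point energy, the energy that every vibration keeps even at absolute zero: no molecule is gained or lost here, so the correction reflects stiffer or softer vibrations, not more or fewer of them. Whatever the class, over 14,077 computed steps in which one molecule becomes another, the largest with 26 non-hydrogen atoms, the corrections have their median at 0.0 kcal/mol; -0.9 kcal/mol to +1.8 kcal/mol holds four in five; so a step of no known class is estimated by its electronic reaction energy unchanged, with 1.8 kcal/mol as the margin. In this class by itself 290 steps are counted: a median correction of -1.0 kcal/mol, with four in five from -1.2 kcal/mol to -0.8 kcal/mol; the step told here stands inside that range. The reaction energy with zero-point energy of a further step of this class is estimated by its electronic reaction energy less 1.0 kcal/mol, the margin being 0.2 kcal/mol, as far as that range reaches from the median; neither margin says how accurate a reaction energy is at this level: each measures the spread of the correction. Worked on this step, the rule by the count of molecules keeps 11.8 kcal/mol; computed: 10.7 kcal/mol; 1.1 kcal/mol apart, inside the count's margin of 1.8 kcal/mol. The class's rule yields 11.8 kcal/mol less 1.0 kcal/mol, that is 10.8 kcal/mol, and leaves 0.1 kcal/mol to the computed 10.7 kcal/mol: inside the class's margin of 0.2 kcal/mol; here the class's rule comes nearer. On the same geometries the more reliable ωB97M-V/def2-TZVP gives this step an electronic reaction energy of +19.3 kcal/mol.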